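Note to self, start from the drawing: `COC(OC)[CH2:5][C:4](=O)[N:8]=[N+:7]=[N-:6]>>COC(OC)[CH2:5][N:8]=[C:4]=O.[N:7]#[N:6]`. C4 is a carbonyl carbon with three neighbours: the carbonyl oxygen, the methylene carbon C5 and the azide nitrogen N8. So the left side is an acyl azide, with the chain N8, N7, N6 running out from C4. C5 has two hydrogens and one other carbon neighbour, the acetal carbon, which bears two methoxy groups and one hydrogen. That acetal end is drawn unchanged on both sides of the arrow, and the acetal carbon stays bonded to C5.

Now the right side. N8 is bonded to C5 and to C4, and C4 still carries its oxygen, so the main product is an isocyanate with the methylene carbon on its nitrogen end. N7 and N6 have left as dinitrogen, a separate molecule. This is the Curtius rearrangement: one molecule on the left, two on the right.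

Which bonds have to change? C5-N8 forms. C5-C4 breaks, and N8-N7 breaks. C4-N8 rises to a double bond, from the single bond drawn in the azide. N7-N6 is drawn as a double bond on the left and as the triple bond of dinitrogen on the right. So two bonds break, one forms and two others change order, all in the same step.

In plain words, the methylene carbon C5 moves from C4 over to N8, carrying the acetal end along, and the outer two nitrogens go off as dinitrogen. C4 and N8 are neighbours on the left, so the shift of C5 runs between two atoms bonded to each other. The carbonyl oxygen stays on C4 on both sides of the arrow. How high does the saddle point of this step lie?

Each number in a solvent rests on single points at the gas-phase geometries, in electronic energy at B3LYP-D3(BJ)/def2-SVP, and is set against the gas phase; the barrier is counted from the minimum at the reactant end of the path; up to 0.5 kcal/mol counts as about the same. The calculation finds a barrier of 35.9 kcal/mol in the gas phase. With the conductor-like model, acetonitrile lowers the barrier by 1.2 kcal/mol; toluene lowers it by 0.7 kcal/mol. With SMD, acetonitrile lowers the barrier by 0.8 kcal/mol; toluene lowers it by 0.2 kcal/mol: the second counts as about the same as in the gas phase. The conductor-like model and SMD lie within 0.5 kcal/mol of each other in the barrier, for each solvent. By charge is meant the IAO charge. The labelled atoms are the carbonyl carbon C4, the methylene carbon C5 and the azide nitrogens N8, N7 and N6, and at them C5-N8 forms, C5-C4 and N8-N7 break, and C4-N8 and N7-N6 change order. Signs aside, the labelled atoms bear 0.43 e less charge at the transition state than at the reactant end of the path. Of every 100 of the 7,221 steps computed alike whose labelled atoms bear over 0.10 e less charge, signs aside, at the transition state, acetonitrile in the conductor-like model lowers the barrier in 31, leaves it about the same in 37 and raises it in 32: this step is one of the 31 with the lower barrier; in SMD acetonitrile lowers this step's barrier. B3LYP-D3(BJ)/def2-SVP puts this step's gas-phase barrier too high: on the same geometries ωB97M-V/def2-TZVP gives 27.6 kcal/mol.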